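The forecaster thought at once of the ring carbonyl carbon, held between the ring oxygen and a second carbonyl carbon. The step as drawn is `COC(=O)[C:9]1=[C:6](c2cccc([N+](=O)[O-])c2)[O:3][C:5](=[O:10])[C:2]1=[O:8]>>COC(=O)[C:9]([C:6](c1cccc([N+](=O)[O-])c1)=[O:3])=[C:2]=[O:8].[C-:5]#[O+:10]`. As drawn, from left to right, this step is a loss of carbon monoxide from a furan-2,3-dione to an alpha-oxoketene. The ring of the reactant holds five atoms, in the order C9, C6, O3, C5, C2. C5 bears the carbonyl oxygen O10, and C2 bears the carbonyl oxygen O8, so the two carbonyl groups of the ring are directly joined. C6 carries the nitroaryl group and C9 carries the methyl ester group. The nitro group and the ester group stay untouched in the step. Two bonds break, O3-C5 and C5-C2, and C5 departs with O10 as `[C-]#[O+]`. The other four ring atoms stay joined in the open chain of `COC(=O)[C:9](=[C:2]=[O:8])[C:6](=[O:3])c1cccc([N+](=O)[O-])c1`. In that chain O3-C6 rises to a double bond, C2-C9 rises to a double bond and C9-C6 drops to a single bond.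

The forecaster pictured the two ring bonds breaking in one concerted but asynchronous event. The forecaster reasoned that the bond between the two carbonyl carbons was the weakest link of the ring. Its stretching should gain from the developing ketene, which would be in conjugation with the ester group on C9. The forecaster reasoned that this ester group would help to delocalise charge at the ketene terminus. The forecaster thought the aryl ketone forming at C6 a good acceptor, and that the nitro group would slightly assist the unfolding at O3. The forecaster concluded that C5-C2 would be broken much further at the transition state than O3-C5. O3-C5 was expected to keep ester-like character until late, and the leaving carbon monoxide should still lean on O3 at the saddle. The forecaster judged the fragmentation electronically uphill, since a strong carbon-carbon bond and a carbon-oxygen single bond would be traded for the weak bonds of a ketene plus the extra bond order of carbon monoxide. That trade should be only partially compensated, and the forecaster concluded that the transition state would be central. The barrier was expected to be typical of thermal extrusions. From these arguments the forecaster inferred one value for the barrier and one distance for each breaking bond.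

The height of the saddle is the quantity to settle at the start, and the geometry comes after it. What follows is electronic energy at ωB97M-V/def2-TZVP on geometries from B3LYP-D3(BJ)/def2-SVP in the gas phase wherever nothing else is named, with each barrier counted from the minimum at the reactant end of the path. The structure at the top of the path carries a single imaginary frequency of 261i cm-1, and the path has a single stage. How high does that saddle stand? With the saddle point and the minima on both sides kept as optimised at B3LYP-D3(BJ)/def2-SVP, the barrier in electronic energy above the minimum at the reactant end of the path in the gas phase comes to 28.7 kcal/mol at B3LYP-D3(BJ)/def2-SVP, 27.8 kcal/mol at B3LYP/6-31G(d), 27.0 kcal/mol at B3LYP-D3(BJ)/6-31G(d), 32.8 kcal/mol at ωB97X-D/def2-SVP and 25.8 kcal/mol at ωB97M-V/def2-TZVP. The blind forecast of 27.0 kcal/mol for the barrier in electronic energy above the minimum at the reactant end of the path at ωB97M-V/def2-TZVP//B3LYP-D3(BJ)/def2-SVP in the gas phase was 1.2 kcal/mol too high, which counts as a hit. For the step as a whole the calculation has a 7.3 kcal/mol reaction energy in electronic energy between the minima at the two ends of the path at ωB97M-V/def2-TZVP//B3LYP-D3(BJ)/def2-SVP in the gas phase.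

The geometry opens with the link between the ring oxygen and the departing carbon. The drawn ring starts from O3-C5 at 1.39 Å at the reactant end of the path, and the optimised saddle point has O3-C5 at 2.08 Å at the transition state. The forecast of 1.65 Å for O3-C5 was 0.43 Å too short. The other breaking bond is the carbon-carbon link at the departing carbon. The ring starts from C5-C2 at 1.55 Å at the reactant end of the path, and the saddle point has C5-C2 at 2.06 Å at the transition state. The forecast of 2.05 Å for C5-C2 was 0.01 Å too short, which counts as a hit.

How much bonding remains across these two contacts? The bond orders are of Wiberg's kind, in the IAO basis and the charges are IAO charges, at B3LYP-D3(BJ)/def2-SVP. The bond order of C5-C2 at the transition state, 0.37, is larger than that of O3-C5, 0.23. In the departing fragment the carbon-oxygen link has a bond order of 2.41 for C5-O10 at the transition state. Along the chain that stays behind, the saddle point shows a bond order of 1.61 for O3-C6, a bond order of 1.36 for C2-C9 and a bond order of 1.14 for C9-C6. The carbonyl group at C2 has a bond order of 1.99 for C2-O8.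

The charges on the three atoms of the breaking bonds come next. For O3 the calculation has a charge of -0.31 e on O3 at the reactant end of the path and then a charge of -0.39 e on O3 at the transition state. C5 carries a charge of 0.47 e on C5 at the reactant end of the path and then a charge of 0.28 e on C5 at the transition state. C2 carries a charge of 0.30 e on C2 at the reactant end of the path and then a charge of 0.44 e on C2 at the transition state.

The motion across the saddle divides between the two ring bonds. O3-C5 makes up 35% of the stretching of the two breaking bonds in the imaginary mode, and C5-C2 makes up 65% of the stretching of the two breaking bonds in the imaginary mode.

There remains the look of the transition state, and with it the question of how far each bond has come. Along the path O3-C5 changes before C5-C2, and at the transition state, O3-C5 is further along than C5-C2. O3-C5 stands at 76% of its change in bond order at the transition state, and C5-C2 stands at 58% of its change in bond order. The forecast that C5-C2 would be broken much further than O3-C5 does not hold. On average the two breaking bonds stand at 67% of their change in bond order, beside a synchronicity of 0.86 at the transition state. The blind forecast that the transition state would be central does not hold: the saddle point is late.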